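Bonds to make and break, by atom label, straight off the drawing: `CC(C)(C)/[CH:7]=[CH:4]/C(=[OH+])/[CH:5]=[CH:9]/Cl>>CC(C)(C)[C@@H:7]1[CH+:4]C(O)=[CH:5][C@H:9]1Cl`. As drawn, from left to right, this step is a Nazarov cyclisation.

One bond has to be made: C7-C9. Nothing drawn as a single bond between heavy atoms has to break. C7-C4 drops to a single bond, and C5-C9 drops to a single bond.

Now the reactant, `CC(C)(C)/[CH:7]=[CH:4]/C(=[OH+])/[CH:5]=[CH:9]/Cl`. It is a protonated ketone: a chain of five carbons, C7, C4, the unlabelled central carbon, C5, C9, with the oxygen on the central carbon. That oxygen carries one hydrogen and the formal positive charge, and its bond to the central carbon is drawn double. The two arms are alkenes. C4 and C5 stand directly on the central carbon, and each has one hydrogen. C7 and C9 are the chain ends, again with one hydrogen each. C7 bears a tert-butyl group, C9 a chlorine. Across C7-C4 the tert-butyl group is drawn trans to the central carbon, and across C5-C9 the chlorine is drawn trans to it as well.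

The product is `CC(C)(C)[C@@H:7]1[CH+:4]C(O)=[CH:5][C@H:9]1Cl`. The new C7-C9 bond closes a five-membered ring out of those five chain carbons. C7 and C9 are now ring carbons and stereocentres, each drawn with a set configuration, and they keep the tert-butyl group and the chlorine. C4 carries the formal positive charge and one hydrogen. The oxygen is a neutral hydroxyl group on the central carbon, which has a double bond to C5 in the ring.

Electronic energies in the gas phase, barriers from the reactant at its lowest located minimum; both levels on geometries from B3LYP-D3(BJ)/def2-SVP. Between B3LYP-D3(BJ)/def2-SVP and ωB97M-V/def2-TZVP this step's barrier moves by -3.1 kcal/mol: from 25.3 kcal/mol to 22.2 kcal/mol. Over 130 steps of the class, computed alike, that change has a median of -1.2 kcal/mol; its middle eight tenths run from -3.5 kcal/mol to +0.6 kcal/mol: this step lies inside that span. For a next step of this class computed alike: add the class's median to the barrier at B3LYP-D3(BJ)/def2-SVP and allow for 2.3 kcal/mol: in eight of ten or more of these steps the sum lay that near the barrier at ωB97M-V/def2-TZVP. On this step itself 25.3 kcal/mol with the median added gives 24.1 kcal/mol, 1.9 kcal/mol from the 22.2 kcal/mol at ωB97M-V/def2-TZVP: within that allowance; without the median added the miss is 3.1 kcal/mol; this step is one of the 130 steps counted.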